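`CC/[CH:9]=[N+:1](/C)[CH2-:7].COC(=O)C[C:5]#[CH:3]`

Five atoms make the ring in which the bonds change: C9, N1, C7, C5 and C3. I start there and write the step down. The step as drawn is `CC/[CH:9]=[N+:1](/C)[CH2-:7].COC(=O)C[C:5]#[CH:3]>>CC[C@@H:9]1[N:1](C)[CH2:7][C:5](CC(=O)OC)=[CH:3]1`. The step drawn here, read from left to right, is a 1,3-dipolar cycloaddition of an azomethine ylide to an alkyne.

I take the partners one at a time. The first is `CC/[CH:9]=[N+:1](/C)[CH2-:7]`. C9 carries an ethyl group and a hydrogen, and it is double-bonded to N1. N1 carries a methyl group and the formal positive charge. C7 is a methylene end, bonded to N1, and it carries the formal negative charge. That gives me a chain of three atoms: C9, N1, C7.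

The second partner is `COC(=O)C[C:5]#[CH:3]`. C3 is the terminal carbon of the triple bond and keeps its hydrogen. C5 is the inner carbon, and it bears a methylene that leads to the ester group. That gives me the other two atoms of the ring.

Now the other side of the arrow: `CC[C@@H:9]1[N:1](C)[CH2:7][C:5](CC(=O)OC)=[CH:3]1`. C9 is bonded to C3 there. C7 is bonded to C5 there. So two bonds form, C9-C3 and C7-C5, and the ring closes. C9-N1 drops to a single bond. C3-C5 is a double bond in the drawn ring. The ethyl group stays on C9, the methyl group stays on N1, and the methylene with the ester group stays on C5. The drawn ring carries no formal charges. I will follow C9-C3 and C7-C5.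

The path runs in one stage. Where on that path does the transition state lie? The transition state lies at 25% of the stretch of the path in which the bonds change.

Now I need my conventions for energies and for bonds. Unless something else is named, barriers are counted from the complex of the two partners and given in electronic energy, in the gas phase, at B3LYP-D3(BJ)/def2-SVP. Also, bond orders are Wiberg bond orders in the IAO basis. I look at C9-C3 and C7-C5 at that point. 25% of the way along the stretch of the path in which the bonds change, the electronic energy at B3LYP-D3(BJ)/def2-SVP in the gas phase lies 4.1 kcal/mol above the complex of the two partners; C9-C3 measures 2.45 Å (bond order 0.21), C7-C5 measures 2.55 Å (0.20).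

How high is the climb? The calculation gives a barrier of 4.1 kcal/mol at B3LYP-D3(BJ)/def2-SVP in the gas phase, in electronic energy, above the complex of the two partners. Beside it stands a barrier of 5.3 kcal/mol at ωB97M-V/def2-TZVP//B3LYP-D3(BJ)/def2-SVP in the gas phase, in electronic energy, above the complex of the two partners.

Which of C9-C3 and C7-C5 has come further at the transition state? At the transition state, C9-C3 and C7-C5 are about equally far along. Is this transition state early or late? Early or late is judged here by the bond orders: on average the two forming bonds have come 19% of their way at the transition state (early under 40%, late over 60%), which makes it early; the place on the way, in per cent of the stretch, is a second measure.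

Do C9-C3 and C7-C5 change together or one after the other? Along the path C9-C3 and C7-C5 change together.

I carry on along the path and keep my eyes on C9-C3 and C7-C5. 99% of the way along the stretch of the path in which the bonds change, the electronic energy at B3LYP-D3(BJ)/def2-SVP in the gas phase lies 64.2 kcal/mol below the complex of the two partners; C9-C3 measures 1.61 Å (bond order 0.96), C7-C5 measures 1.57 Å (0.96). At 99% of that stretch the path is not yet at its end: the energy there lies 13.5 kcal/mol above the minimum at the product end of the path. I get a reaction energy of -77.7 kcal/mol at B3LYP-D3(BJ)/def2-SVP in the gas phase, in electronic energy, between the minima at the two ends of the path.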